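`[cH:11]1[cH:4][cH:8][n:2][n:5][cH:6]1.CO/[CH:7]=[CH:10]/C>>CO[C@H:7]1[C@H:6]2[CH:11]=[CH:4][C@H:8]([N:2]=[N:5]2)[C@@H:10]1C`

`[cH:11]1[cH:4][cH:8][n:2][n:5][cH:6]1.C/[CH:10]=[CH:7]/C>>C[C@H:10]1[C@@H:8]2[CH:4]=[CH:11][C@@H:6]([N:5]=[N:2]2)[C@@H:7]1C`

The two reactions shown share their class: either one, taken from left to right as drawn, is a Diels-Alder reaction of an azine with an alkene or allene.

One group separates the two: on C7 the methoxy member carries a methoxy group, the methyl member a methyl group. Each left-hand side has two molecules: the six-membered ring of C11, C4, C8, N2, N5 and C6, shared by both members, and an open-chain alkene with its double bond between C7 and C10 and a methyl group on C10. Each right-hand side is a single bicyclic molecule with C6 and C8 as bridgeheads, spanned by three bridges: N2 and N5, C4 and C11, C7 and C10. Two bonds form: C8-C10 and C6-C7, each a new bond between ring and alkene. C10-C7 drops to a single bond. In the ring, C8-N2 drops to a single bond, N5-C6 drops to a single bond, C4-C8 drops to a single bond and C11-C6 drops to a single bond. N2-N5 rises to a double bond. C11-C4 rises to a double bond. The changed group stands on C7 on both sides, directly on an atom whose bonds change: an alkene carbon on the left, on the right a ring carbon bonded to C6 and C10.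

The structures of reactants and products were optimised once, at B3LYP-D3(BJ)/def2-SVP, and both levels use them; reaction energies are ranked with their signs, the more negative being the lower, and not ranked at 1.0 kcal/mol or less apart; either member's reaction energy is a difference between the separate, relaxed molecules of the two sides: right-hand side less left-hand side; what is compared throughout is the electronic reaction energy in the gas phase.

For the reaction energy at B3LYP-D3(BJ)/def2-SVP the calculation returns -4.4 kcal/mol for the methoxy member and -7.6 kcal/mol for the methyl member; the two differ by 3.2 kcal/mol, with the methyl member the lower.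

At B3LYP-D3(BJ)/def2-TZVP the methoxy member shows a reaction energy of 0.7 kcal/mol, the methyl member one of -2.0 kcal/mol: the methyl member is lower in reaction energy by 2.7 kcal/mol.

Run the methyl member's reaction forwards and the methoxy member's backwards, on paper: the energy of that exchange is the methyl member's reaction energy less the methoxy member's.

Putting B3LYP-D3(BJ)/def2-TZVP in place of B3LYP-D3(BJ)/def2-SVP shifts the methoxy member's reaction energy by +5.1 kcal/mol and the methyl member's by +5.6 kcal/mol; that takes the difference from -3.2 kcal/mol to -2.7 kcal/mol: a change of 0.5 kcal/mol.

In this class, where 319 pairs of 277 reactions are counted, the median sizes are 5.9 kcal/mol for the shift of a reaction energy and 0.6 kcal/mol for the change of a difference; in eight pairs out of ten the change stays at 1.2 kcal/mol or less; for the 233 pairs that can be ranked at B3LYP-D3(BJ)/def2-SVP, the ranking at B3LYP-D3(BJ)/def2-TZVP is the same in 206, reversed in none and too close to call in 27; this pair is one of the pairs counted for the class.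

Looking ahead to the next pair of this class, estimate the difference at B3LYP-D3(BJ)/def2-TZVP by the one at B3LYP-D3(BJ)/def2-SVP; eight times out of ten the two lie within 1.2 kcal/mol; of the 233 ranked pairs the ranking survives in 206; a difference changes by 0.6 kcal/mol in the median, a reaction energy on its own shifts by 5.9 kcal/mol: at least twice as much; the 1.2 kcal/mol reflects how the differences scatter, not how accurate either level is.

Held against that rule, this pair's difference changes by 0.5 kcal/mol, within the rule's 1.2 kcal/mol; at B3LYP-D3(BJ)/def2-SVP as at B3LYP-D3(BJ)/def2-TZVP, the lower reaction energy belongs to the methyl member.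

How often such an estimate holds was counted on some computed cases of the class; for further cases it may hold less often.

B3LYP-D3(BJ)/def2-TZVP puts the reaction energies too high: on the same geometries ωB97M-V/def2-TZVP gives -9.5 kcal/mol for the methoxy member and -12.1 kcal/mol for the methyl member. In electronic energy the step for the methoxy member is therefore downhill, not uphill.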